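The bonds to make and break, by atom label, are what I want out of `CC[CH:7]=[N+:6]=[N-:2].CN(C)[CH:9]=[CH2:1]>>CC[C@@H:7]1[N:6]=[N:2][CH2:1][C@H:9]1N(C)C`. The step drawn here, read from left to right, is a 1,3-dipolar cycloaddition of a diazo compound to an alkene.

New bonds: C7-C9 forms and N2-C1 forms, two in all. Bonds that lose order as drawn: C7-N6 drops to a single bond, and C9-C1 drops to a single bond. N6 and N2 are drawn double-bonded on both sides of the arrow. No connection between atoms is lost outright, and no hydrogen changes its atom.

Now the molecules. In the diazo compound, C7, N6 and N2 stand in a row, and C7 carries an ethyl group and one hydrogen. N6 bears the formal positive charge and the terminal N2 the formal negative charge. The partner is a two-carbon alkene: C9 carries a dimethylamino group and one hydrogen, and C1 is a methylene end with two hydrogens. Which end goes where, as drawn: the diazo carbon C7 meets C9, the alkene carbon with the dimethylamino group, and the terminal nitrogen N2 meets the methylene end C1. The ethyl group and the dimethylamino group take no part in the bond changes as drawn.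

The product is neutral, with both formal charges gone, and has a new five-membered ring of C7, N6, N2, C1 and C9, with a nitrogen-nitrogen double bond in it. C7 now bears the ethyl group and C9 the dimethylamino group, each drawn as a stereocentre, and C1 is a ring methylene.

Gas phase, electronic energies, barriers from the separated molecules; the geometries come from B3LYP-D3(BJ)/def2-SVP. From B3LYP-D3(BJ)/def2-SVP to ωB97M-V/def2-TZVP this step's barrier goes from 17.6 kcal/mol to 20.6 kcal/mol: by +3.0 kcal/mol. That move has a median of +4.0 kcal/mol in its class (633 steps computed alike) and runs from +3.2 kcal/mol to +5.8 kcal/mol in eight of ten: this step lies under the lower end of that span. What to allow for on a next step of this class computed alike: 1.8 kcal/mol around the barrier at B3LYP-D3(BJ)/def2-SVP with the class's median added, as in eight of ten or more of these steps. This step's own sum, 21.6 kcal/mol, misses its barrier at ωB97M-V/def2-TZVP by 1.0 kcal/mol: within the allowance.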